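On seeing `C=CC[N:5]=[N+:1]=[N-:7].COC(=O)OC[C:4]#[CH:6]>>C=CC[n:5]1[n:1][n:7][cH:6][c:4]1COC(=O)OC`, the forecaster thought that neither molecule would be strongly activated. The step drawn here, read from left to right, is a 1,3-dipolar cycloaddition of an azide to an alkyne. Partner A is `C=CC[N:5]=[N+:1]=[N-:7]`, which bears N1, N5 and N7, and partner B is `[CH:6]#[C:4]COC(=O)OC`, which bears C4 and C6. In the drawing, N5 carries the allyl chain and C4 carries the methylene of the carbonate, while C6 is the terminal alkyne carbon. Two bonds form, N5-C4 and N7-C6. The drawn product holds a five-membered ring of three nitrogen atoms and two carbon atoms.

The forecaster reasoned that the allyl chain would offer the azide no conjugation. It reasoned that the carbonate would pull on the alkyne only weakly through the sigma framework, because a methylene would separate the two. The forecaster judged that two nearly neutral partners would get little help from their substituents. It concluded that joining the two substituted ends would make this path harder than the alternative. From these two arguments the forecaster inferred how hard the step would be. For the two new bonds, the forecaster reasoned that N7 would be the more electrophilic end of the azide and would meet the less substituted carbon C6. N7-C6 should therefore be the shorter of the two at the saddle point, and N5-C4 should stay longer as the join of the two substituted ends. The forecaster expected both distances to stay far longer than the bonds of the finished ring. It argued that the step would be strongly exothermic, and it concluded that the saddle point would lie early.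

Geometry comes first in the account of the calculation. The path runs in one stage. The optimised saddle point has N5-C4 measuring 2.24 Å at the transition state. The forecast of 2.25 Å for N5-C4 came out 0.01 Å too long, which counts as a hit. The bond between the terminal atoms comes in with N7-C6 measuring 2.11 Å. The forecast of 2.15 Å for N7-C6 came out 0.04 Å too long, which counts as a hit. At the far end stand N5-C4 measuring 1.37 Å at the product end of the path and N7-C6 measuring 1.36 Å.

Lengths are one measure of progress, and electron counts are another. Bond orders are Wiberg bond orders in the IAO basis and charges are IAO charges, at B3LYP-D3(BJ)/def2-SVP. On that footing the saddle point carries N5-C4 with a bond order of 0.26 at the transition state and N7-C6 with a bond order of 0.33. The azide and the alkyne at the same point keep N1-N7 with a bond order of 2.08 and C4-C6 with a bond order of 2.53. Measured against the two ends of the path, N5-C4 stands at 20% of its change in bond order, and N7-C6 stands at 24% of its change in bond order. On average the two forming bonds stand at 22% of their change in bond order, and at the transition state, N7-C6 and N5-C4 are about equally far along. The blind forecast that the transition state would be early holds: the saddle point is early.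

Does charge pass between the two molecules at this point? The calculation assigns a net charge of -0.01 e on partner A at the transition state and a net charge of 0.01 e on partner B at the transition state. Which pairing of frontier orbitals lies closer? Partner A brings the HOMO of partner A at -7.1 eV at B3LYP-D3(BJ)/def2-SVP and the LUMO of partner A at -0.8 eV at B3LYP-D3(BJ)/def2-SVP. Partner B brings the HOMO of partner B at -7.7 eV at B3LYP-D3(BJ)/def2-SVP and the LUMO of partner B at 0.3 eV at B3LYP-D3(BJ)/def2-SVP. The gap from the HOMO of partner A to the LUMO of partner B at B3LYP-D3(BJ)/def2-SVP, 7.4 eV, is larger than the gap from the HOMO of partner B to the LUMO of partner A at B3LYP-D3(BJ)/def2-SVP, 6.9 eV.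

Energies come next: energies are given in electronic energy at ωB97M-V/def2-TZVP//B3LYP-D3(BJ)/def2-SVP in the gas phase and a barrier is counted from the complex of the two partners, unless something else is named. What does reaching the saddle point cost each molecule? In the computed breakdown, the electronic distortion energy of partner A at B3LYP-D3(BJ)/def2-SVP in the gas phase, 18.2 kcal/mol, is larger than that of partner B, 9.2 kcal/mol. The 18.2 kcal/mol of electronic energy to distort partner A, the 9.2 kcal/mol of electronic energy to distort partner B and the electronic interaction energy of -19.1 kcal/mol between them add up to the barrier of 8.3 kcal/mol in electronic energy above the separated molecules at B3LYP-D3(BJ)/def2-SVP in the gas phase. The same saddle point carries an 18.1 kcal/mol barrier above the complex of the two partners, in electronic energy at B3LYP-D3(BJ)/def2-SVP in the gas phase. One caution: in a basis of this size each partner borrows the other's basis functions once the two are close, which lowers the complex and the transition state by a few kcal/mol against the separated molecules (basis-set superposition).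

What happens once a surrounding medium is added? Two media were tried, each with two continuum models. The barrier, counted from the separated molecules, rises by 3.1 kcal/mol on the way from the gas phase into a conductor-like polarizable continuum model of acetonitrile, at B3LYP-D3(BJ)/def2-SVP, in electronic energy, while the barrier, counted from the separated molecules, rises by 1.6 kcal/mol on the way from the gas phase into the SMD (solvation model based on density) continuum model of acetonitrile, at B3LYP-D3(BJ)/def2-SVP, in electronic energy. The barrier, counted from the separated molecules, rises by 1.8 kcal/mol on the way from the gas phase into a conductor-like polarizable continuum model of toluene, at B3LYP-D3(BJ)/def2-SVP, in electronic energy, while the barrier, counted from the separated molecules, moves by 0.2 kcal/mol on the way from the gas phase into the SMD (solvation model based on density) continuum model of toluene, at B3LYP-D3(BJ)/def2-SVP, in electronic energy: the two values count as about the same.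

How much energy does the whole step hand back? The two ends of the path are separated by a -72.6 kcal/mol reaction energy between the minima at the two ends of the path, in electronic energy at ωB97M-V/def2-TZVP//B3LYP-D3(BJ)/def2-SVP in the gas phase.

How high, then, is the saddle point above the complex? Level after level on the same structures (the saddle point and the minima on both sides, from B3LYP-D3(BJ)/def2-SVP), the barrier in electronic energy above the complex of the two partners in the gas phase reads 18.1 kcal/mol at B3LYP-D3(BJ)/def2-SVP, 18.6 kcal/mol at B3LYP/6-31G(d), 19.5 kcal/mol at PBE0-D3(BJ)/def2-TZVP, 24.1 kcal/mol at ωB97X-D/def2-TZVP and 22.8 kcal/mol at ωB97M-V/def2-TZVP. The blind forecast of 28.0 kcal/mol for the barrier in electronic energy above the complex of the two partners at ωB97M-V/def2-TZVP//B3LYP-D3(BJ)/def2-SVP in the gas phase came out 5.2 kcal/mol too high.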